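What could the forecaster see? It had the structures, the bonds that change, the level and the medium. It had no number from the calculation. I start where it started, with the drawing.

The reaction as drawn is `Br[C:7](=[CH2:3])[CH:9]=[O:8].CCO[C:4]1=[CH:2]CCC1>>CCO[C@@:4]12CCC[C@@H:2]1[CH2:3][C:7](Br)=[CH:9][O:8]2`. As drawn, from left to right, this step is a hetero-Diels-Alder reaction of a heterodiene with an alkene. The group on the reacting carbon of the ring sits under the diene's two inner atoms, and the ring that holds the reacting double bond points away from them. Partner A is `[CH2:3]=[C:7](Br)[CH:9]=[O:8]`, which bears C3, C7, O8 and C9, and partner B is `CCO[C:4]1=[CH:2]CCC1`, which bears C2 and C4.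

I read the drawing atom by atom. In partner A, C7 carries the bromine. C7 is joined to the methylene end C3 and to C9, and C9 is the aldehyde carbon that holds O8. In partner B, C4 carries the ethoxy group. C4 is double bonded to C2, and C2 has one hydrogen. Both carbons sit in a five-membered ring.

Now the changes. Two bonds form: C3-C2 and O8-C4. That closes a six-membered ring fused to the five-membered one. In the product C4 holds both the ethoxy oxygen and O8. C7-C9 rises to a double bond. C3-C7, C9-O8 and C2-C4 each drop to a single bond. The bromine stays on C7. That much is plain from the structures.

Now the forecaster's line. The forecaster reasoned that partner B would be a very good donor. It reasoned that the bromine would make partner A a better acceptor. The forecaster concluded that the gap between the interacting orbitals should be small. The forecaster inferred its barrier from that gap.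

Then the shape of the saddle point. The forecaster reasoned that the ethoxy group would push density onto C2. The forecaster pictured the nucleophilic C2 reaching for the electrophilic C3. It expected O8-C4 to lag because the carbonyl oxygen should be a weak nucleophile. It guessed a tight contact for C3-C2 and a loose one for O8-C4. It concluded that the transition state should be early because only one bond would be substantially made.

I turn to the calculation and fix the convention: unless something else is named, barriers are counted from the complex of the two partners and given in electronic energy, in the gas phase, at ωB97X-D/def2-TZVP//B3LYP-D3(BJ)/def2-SVP.

I begin with the frontier orbitals. Here the gap from the HOMO of partner A to the LUMO of partner B at B3LYP-D3(BJ)/def2-SVP, 8.5 eV, is larger than the gap from the HOMO of partner B to the LUMO of partner A at B3LYP-D3(BJ)/def2-SVP, 3.3 eV. For partner B the calculation has the HOMO of partner B at -5.7 eV at B3LYP-D3(BJ)/def2-SVP. For partner A it has the LUMO of partner A at -2.4 eV at B3LYP-D3(BJ)/def2-SVP.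

How high is the climb? The path has a barrier of 12.4 kcal/mol in electronic energy above the complex of the two partners at ωB97X-D/def2-TZVP//B3LYP-D3(BJ)/def2-SVP in the gas phase. The blind forecast of 16.0 kcal/mol for the barrier in electronic energy above the complex of the two partners at ωB97X-D/def2-TZVP//B3LYP-D3(BJ)/def2-SVP in the gas phase came out 3.6 kcal/mol too high.

I commit to the geometry now, one contact at a time. The optimised structure has C3-C2 measuring 1.96 Å at the transition state. The forecast of 2.05 Å for C3-C2 came out 0.09 Å too long, which counts as a hit.

Then the carbon-oxygen contact, where the same structure has O8-C4 measuring 2.74 Å. The forecast of 2.70 Å for O8-C4 came out 0.04 Å too short, which counts as a hit.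

What do these contacts become? The finished ring has C3-C2 measuring 1.54 Å at the product end of the path and O8-C4 measuring 1.44 Å. For the step from end to end I get a reaction energy of -27.9 kcal/mol in electronic energy between the minima at the two ends of the path at ωB97X-D/def2-TZVP//B3LYP-D3(BJ)/def2-SVP in the gas phase.

Lengths alone leave me short of the electronic picture. I need the bonds themselves, and bond orders are Wiberg bond orders in the IAO basis and charges are IAO charges, at B3LYP-D3(BJ)/def2-SVP. The two new bonds show a bond order of 0.50 for C3-C2 at the transition state and a bond order of 0.08 for O8-C4. Along partner A I read a bond order of 1.28 for C7-C9, a bond order of 1.37 for C3-C7 and a bond order of 1.60 for C9-O8. In partner B I read a bond order of 1.35 for C2-C4.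

The charges need a pair for each atom. For O8 I set -0.40 e on O8 at the reactant end of the path beside -0.51 e on O8 at the transition state. For C4 I set 0.20 e on C4 at the reactant end of the path beside 0.29 e on C4 at the transition state.

How far have the two new bonds come? C3-C2 has made 50% of its change in bond order. O8-C4 has made 9% of its change in bond order. Along the path O8-C4 lags behind C3-C2. The step shows a synchronicity of 0.31 at the transition state. The path runs in one stage. The two forming bonds have made 29% of their change in bond order on average at the transition state.

Where on the path does the saddle point lie? The blind forecast that the transition state would be early holds: the saddle point is early.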